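`Clc1ccc([CH:3]=[N+:9]=[N-:8])cc1.c1coc([C:4]#[CH:7])n1`

The ring in which the bonds change has five atoms, C3, N9, N8, C4 and C7, and they sit in this reaction: `Clc1ccc([CH:3]=[N+:9]=[N-:8])cc1.c1coc([C:4]#[CH:7])n1>>Clc1ccc([C@@H:3]2[N:9]=[N:8][C:4](c3ncco3)=[CH:7]2)cc1`. As drawn, from left to right, this step is a 1,3-dipolar cycloaddition of a diazo compound to an alkyne. On the diazo side, C3 carries the chlorophenyl ring and one hydrogen, and N9 joins it to the end nitrogen N8. On the alkyne side, C4 carries the oxazole ring and C7 carries a hydrogen. Two bonds form, C3-C7 and N8-C4. C3-N9 drops to a single bond, and C7-C4 is a triple bond on the left and a double bond on the right.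

A chemist planning this reaction wants one figure: how high is the climb to the saddle point? And how far does that figure move with the kind of energy, the level and the solvent?

For a starting figure, unless something else is named, barriers are counted from the separated molecules and given in electronic energy, in the gas phase, at ωB97M-V/def2-TZVP//B3LYP-D3(BJ)/def2-SVP. The calculation gives a 14.2 kcal/mol barrier in electronic energy above the separated molecules at ωB97M-V/def2-TZVP//B3LYP-D3(BJ)/def2-SVP in the gas phase. Zero-point energy comes in next, and that leads to a 14.9 kcal/mol barrier in electronic energy with zero-point energy above the separated molecules at ωB97M-V/def2-TZVP//B3LYP-D3(BJ)/def2-SVP in the gas phase. The enthalpy of activation is the heat content of the saddle point counted from that of the separated molecules. In enthalpy the step shows a 14.7 kcal/mol barrier in enthalpy above the separated molecules at ωB97M-V/def2-TZVP//B3LYP-D3(BJ)/def2-SVP in the gas phase. Free energy comes next, and the step now stands at a 26.4 kcal/mol barrier in free energy (harmonic, 1 atm) above the separated molecules at ωB97M-V/def2-TZVP//B3LYP-D3(BJ)/def2-SVP in the gas phase. Changing the standard state leads to a 24.5 kcal/mol barrier in free energy (harmonic, 1 M) above the separated molecules at ωB97M-V/def2-TZVP//B3LYP-D3(BJ)/def2-SVP in the gas phase. The treatment of the low modes is the next choice, and it leads to a 28.2 kcal/mol barrier in free energy (low modes after Grimme, 1 atm) above the separated molecules at ωB97M-V/def2-TZVP//B3LYP-D3(BJ)/def2-SVP in the gas phase. Back at the other standard state, the figure is a 26.3 kcal/mol barrier in free energy (low modes after Grimme, 1 M) above the separated molecules at ωB97M-V/def2-TZVP//B3LYP-D3(BJ)/def2-SVP in the gas phase.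

Now the structures stay fixed and only the method that scores them changes. With the saddle point and the minima on both sides kept as optimised at B3LYP-D3(BJ)/def2-SVP, the barrier in electronic energy above the separated molecules in the gas phase comes to 11.2 kcal/mol at B3LYP-D3(BJ)/def2-SVP, 13.4 kcal/mol at M06-2X/6-31G(d), 10.3 kcal/mol at PBE0-D3(BJ)/def2-SVP and 14.2 kcal/mol at ωB97M-V/def2-TZVP. Set against the level of the geometries, going from B3LYP-D3(BJ)/def2-SVP to M06-2X/6-31G(d)//B3LYP-D3(BJ)/def2-SVP, in electronic energy in the gas phase, raises the barrier, counted from the separated molecules, by 2.2 kcal/mol. The other comparison is this one: going from B3LYP-D3(BJ)/def2-SVP to PBE0-D3(BJ)/def2-SVP//B3LYP-D3(BJ)/def2-SVP, in electronic energy in the gas phase, moves the barrier, counted from the separated molecules, by 0.9 kcal/mol: the two values count as about the same.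

Solvent comes in last, and each of two solvents is treated with two models. The barrier, counted from the separated molecules, moves by 0.1 kcal/mol on the way from the gas phase into a conductor-like polarizable continuum model of acetonitrile, at B3LYP-D3(BJ)/def2-SVP, in electronic energy: the two values count as about the same. With the other model, the barrier, counted from the separated molecules, moves by 0.6 kcal/mol on the way from the gas phase into the SMD (solvation model based on density) continuum model of acetonitrile, at B3LYP-D3(BJ)/def2-SVP, in electronic energy: the two values count as about the same. For the second solvent, the barrier, counted from the separated molecules, moves by 0.2 kcal/mol on the way from the gas phase into a conductor-like polarizable continuum model of toluene, at B3LYP-D3(BJ)/def2-SVP, in electronic energy: the two values count as about the same. With its other model, the barrier, counted from the separated molecules, moves by 0.1 kcal/mol on the way from the gas phase into the SMD (solvation model based on density) continuum model of toluene, at B3LYP-D3(BJ)/def2-SVP, in electronic energy: the two values count as about the same.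

Where does the step lead? The step has a reaction energy of -43.6 kcal/mol in electronic energy between the minima at the two ends of the path at B3LYP-D3(BJ)/def2-SVP in the gas phase. It also has a reaction energy of -50.2 kcal/mol in electronic energy between the minima at the two ends of the path at ωB97M-V/def2-TZVP//B3LYP-D3(BJ)/def2-SVP in the gas phase.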